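`C[C:5]1=[CH:8][CH:9]=[CH:1]C1.C[CH:2]=[O:7]>>C[C@@:5]12C[C@@H:1]([CH:9]=[CH:8]1)[O:7][C@H:2]2C`

`CO[C:5]1=[CH:8][CH:9]=[CH:1]C1.C[CH:2]=[O:7]>>CO[C@:5]12C[C@H:1]([CH:9]=[CH:8]1)[O:7][C@@H:2]2C`

Taken from left to right as drawn, each of the two reactions is a hetero-Diels-Alder reaction of a diene with a heterodienophile.

The methyl member and the methoxy member share one carbonyl partner: acetaldehyde, whose C2 carries a methyl group and a double bond to O7. Beside it, on the left-hand side of each reaction, stands a five-membered carbocycle with the double bonds C5-C8 and C9-C1, joined through C8-C9, and one methylene carbon linking C1 and C5. The right-hand side of each reaction holds a single bridged bicyclic ether. Two bonds are new there: C5-C2 and C1-O7, which close a six-membered ring of C5, C2, O7, C1, C9 and C8, bridged by the methylene carbon. C5-C8, C9-C1 and C2-O7 each drop to a single bond, and C8-C9 rises to a double bond. The changed group stands on C5: a methyl group in the methyl member, and a methoxy group, bound through its oxygen, in the methoxy member. On the left-hand side, C5 is one end of the diene. On the right-hand side, the group stands on the same atom, now a bridgehead bonded to C2, C8 and the methylene carbon. The group therefore sits on an atom whose bonds change, next to C2 and C8, while C1 and O7 lie further off.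

Which member has the lower, that is the more negative, reaction energy is said only for differences above 1.0 kcal/mol; at neither level is a structure relaxed again: reactants and products stand as optimised at B3LYP-D3(BJ)/def2-SVP; a reaction energy is, for both members, the difference between the separate, relaxed molecules of the two sides, left-hand side subtracted from right-hand side; only the level changes; the reaction energies stay electronic and in the gas phase.

The methyl member has a reaction energy of -0.8 kcal/mol at B3LYP/def2-SVP, the methoxy member one of 2.5 kcal/mol: the methyl member is lower in reaction energy by 3.3 kcal/mol.

At B3LYP-D3(BJ)/def2-SVP the reaction energy of the methyl member is -8.1 kcal/mol and that of the methoxy member -4.8 kcal/mol; the two differ by 3.3 kcal/mol, with the methyl member the lower.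

The difference, the methoxy member's reaction energy less the methyl member's, is itself a reaction energy: that of a formal exchange, the methoxy member's reaction run forwards and the methyl member's run backwards.

Between B3LYP/def2-SVP and B3LYP-D3(BJ)/def2-SVP the shifts in reaction energy are -7.3 kcal/mol for the methyl member, -7.3 kcal/mol for the methoxy member: the difference stays at +3.3 kcal/mol, the same to the tenth.

In this class, where 1,499 pairs of 1,358 reactions are counted, signs aside, the median is 6.8 kcal/mol for a reaction energy's shift and 0.4 kcal/mol for a difference's change, and 1.3 kcal/mol bounds the change in eight pairs out of ten; 1,148 pairs can be ranked at B3LYP/def2-SVP, and at B3LYP-D3(BJ)/def2-SVP the ranking is unchanged in 1,013, reversed in 6 and lost, as too close, in 129; this pair is one of the pairs counted for the class.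

On a further pair from this class, the difference at B3LYP/def2-SVP is kept as the estimate at B3LYP-D3(BJ)/def2-SVP, with 1.3 kcal/mol either way covering eight cases out of ten; of the 1,148 ranked pairs the ranking survives in 1,013; single reaction energies are shifted at least twice as much, 6.8 kcal/mol against 0.4 kcal/mol in the median; the counts compare one setting with the other and give no verdict on either level.

The rule holds exactly here: the difference is the same to the tenth at both settings; the ranking is the same both times: the methyl member lies lower at B3LYP/def2-SVP and at B3LYP-D3(BJ)/def2-SVP.

How often such an estimate holds was counted on some computed cases of the class; for further cases it may hold less often.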